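We start with the forecaster's first look at the drawing on the board: `NC(=O)[C:3]([CH2:5][CH2:4][CH:9]=[CH2:1])=[CH2:8]>>NC(=O)[C:3](=[CH2:5])[CH2:8][CH2:1][CH:9]=[CH2:4]`. The forecaster thought that reactant and product have the same connectivity, so the step should be thermoneutral. It reasoned that the transition state should therefore lie at the midpoint of the reaction coordinate.

As drawn, from left to right, this step is a Cope rearrangement.

Let us read the drawing slowly, atom by atom, before we go on with that reasoning. The amide group sits on C3. C3 carries a double bond to C8 and a single bond to C5. C5 is joined to C4, C4 is joined to C9, and C9 carries a double bond to C1. In this step C4-C5 breaks and C1-C8 forms. In the same step C9-C4 rises to a double bond and C5-C3 rises to a double bond, while C1-C9 and C3-C8 each drop to a single bond. At the saddle point the reacting atoms form a ring of six atoms, and its shape is a boat, in the sense of the boat form of cyclohexane.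

Back to the forecaster, who had the amide group to deal with. The forecaster argued that this group acts equally on both ends of its fragment, so it should not shift the transition state either way. It thought that the group might pull some electron density into the array and lower the barrier slightly, but it mistook the direction of that pull: an amide bound through its carbonyl carbon draws density out of the array.

Then comes the shape. The forecaster reasoned that a boat would bring the central carbons C3 and C9 into a repulsive encounter. It thought that this encounter would cost the stabilization available in a chair. A constrained cyclic transition state should also carry a small entropic penalty, and the forecaster settled its barrier on those grounds. For the geometry, the forecaster pictured a boat with both partial bonds stretched. It reasoned that C1-C8 and C4-C5 should be essentially equal.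

Now we turn to the calculation, and first we fix our terms. Unless something else is named, an energy here is a free energy (harmonic, 1 M) at ωB97M-V/def2-TZVP on geometries from B3LYP-D3(BJ)/def2-SVP in the gas phase, and a barrier is counted from the minimum at the reactant end of the path.

How high is the climb? The calculation gives a 45.2 kcal/mol barrier in free energy (harmonic, 1 M) above the minimum at the reactant end of the path at ωB97M-V/def2-TZVP//B3LYP-D3(BJ)/def2-SVP in the gas phase. On the height of that barrier, the blind forecast of 42.0 kcal/mol for the barrier in free energy (harmonic, 1 M) above the minimum at the reactant end of the path at ωB97M-V/def2-TZVP//B3LYP-D3(BJ)/def2-SVP in the gas phase was 3.2 kcal/mol too low.

Next we go to the saddle point itself and take the new bond. The optimised structures have C1-C8 at 1.55 Å at the product end of the path, and then C1-C8 at 2.19 Å at the transition state. The forecast of 2.15 Å for C1-C8 was 0.04 Å too short, which counts as a hit.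

The breaking bond comes next, and we read it from its starting length. Here we have C4-C5 at 1.55 Å at the reactant end of the path, and then C4-C5 at 2.19 Å at the transition state. Turning to that second distance, the forecast of 2.15 Å for C4-C5 was 0.04 Å too short, which counts as a hit.

What motion carries the molecule across? The computed saddle point has a single imaginary frequency of 513i cm-1, and the path runs in one stage. We can ask how that motion divides between the two bonds on the board. Of the stretching of the two forming and breaking bonds in the imaginary mode, C1-C8 makes up 51%. Of the stretching of the two forming and breaking bonds in the imaginary mode, C4-C5 makes up 49%.

To go beyond distances we need one more definition. By bond order is meant the Wiberg bond order in the IAO basis, by charge the IAO charge, at B3LYP-D3(BJ)/def2-SVP.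

We begin with the two end carbons of the new bond and the atoms of the old one, setting each charge beside its starting value. On C1 the calculation has a charge of -0.31 e on C1 at the reactant end of the path, beside a charge of -0.27 e on C1 at the transition state. On C4 it has a charge of -0.23 e on C4 at the reactant end of the path, beside a charge of -0.27 e on C4 at the transition state.

Now the bonds around the ring. The two partial bonds carry a bond order of 0.42 for C1-C8 and a bond order of 0.41 for C4-C5. On one three-carbon stretch we find a bond order of 1.46 for C1-C9 and a bond order of 1.47 for C9-C4. On the other, which bears the amide group, we find a bond order of 1.42 for C3-C8 and a bond order of 1.42 for C5-C3.

How far have the two main bonds come? C1-C8 has made 43% of its change in bond order. C4-C5 has made 58% of its change in bond order. The two forming and breaking bonds have made 50% of their change in bond order on average, and the calculation has a synchronicity of 0.85 at the transition state.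

Where, then, does the saddle point sit on the path? The blind forecast that the transition state would be central holds: this is a central transition state.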